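Two bonds are made or broken in `C[BH-:3](C)[N+:1](c1ccco1)=[C:2](C)C>>C[B:3](C)[N:1](c1ccco1)[CH:2](C)C`: H3-C2 forms and B3-H3 breaks. As drawn, from left to right, this step is a hydride shift from boron to carbon in the Lewis adduct of a borane and an imine. The step starts from the Lewis adduct of the borane and the imine, and the B-N bond stays; the saddle point and the path are computed here for that adduct alone, in the gas phase.

Read from the drawing, B3 carries two methyl groups and H3, and it bears the formal negative charge. N1 bears the formal positive charge; it holds the furan ring, attached through the ring carbon next to oxygen, and it is joined to B3 and C2. C2 carries two methyl groups. H3 travels from B3 to C2, and these two atoms are linked through N1. In the product the formal charges are gone, B3 has three neighbours, and C2-N1 drops to a single bond. Several questions are open. How long are the forming and breaking bonds at the saddle point? Which atoms carry the motion there? How far has each bond changed, and where does this point lie between reactant and product?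

In the optimised reactant the calculation has B3-H3 at 1.23 Å at the reactant end of the path, and the saddle point, which has a single imaginary frequency of 310i cm-1, shows H3-C2 at 1.87 Å and B3-H3 at 1.26 Å at the transition state. For the product, the path has H3-C2 at 1.10 Å at the product end of the path. As for the motion at the saddle point, H3-C2 makes up 97% of the stretching of the two forming and breaking bonds in the imaginary mode, and B3-H3 makes up 3% of the stretching of the two forming and breaking bonds in the imaginary mode.

The bond orders are of Wiberg's kind, in the IAO basis and the charges are IAO charges, at B3LYP-D3(BJ)/def2-SVP. The optimised saddle point has H3-C2 with a bond order of 0.12 at the transition state and B3-H3 with a bond order of 0.75. H3-C2 stands at 12% of its change in bond order, and B3-H3 stands at 19% of its change in bond order. The two forming and breaking bonds have made 16% of their change in bond order on average, with a synchronicity of 0.77 at the transition state. And the links through N1? Here the structure has C2-N1 with a bond order of 1.33 at the transition state and B3-N1 with a bond order of 0.56. The transition state is early, and the path has a single stage.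

What charge does the migrating hydrogen carry on its way? The calculation places -0.06 e on H3 at the reactant end of the path and 0.00 e on H3 at the transition state. At the receiving carbon, the values are 0.25 e on C2 at the reactant end of the path and 0.29 e on C2 at the transition state.

How high is the saddle point, and where does the step end? The setting, unless another is named: electronic energy, ωB97X-D/def2-TZVP//B3LYP-D3(BJ)/def2-SVP, the gas phase, with a barrier measured from the reactant at its lowest located minimum. The calculation gives a barrier of 21.7 kcal/mol in electronic energy above the reactant at its lowest located minimum at ωB97X-D/def2-TZVP//B3LYP-D3(BJ)/def2-SVP in the gas phase. The computed step ends with a reaction energy that comes to -36.8 kcal/mol in electronic energy between the reactant and the product, each at its lowest located minimum at ωB97X-D/def2-TZVP//B3LYP-D3(BJ)/def2-SVP in the gas phase.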